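Let us begin with what the board shows. Our azide is `N#CC[N:6]=[N+:7]=[N-:4]`: N6 carries a cyanomethyl group, N7 stands in the middle of the chain of three nitrogens, and N4 is the bare terminal nitrogen. Our alkyne is `C[C:3]#[C:5]Cc1ccccc1`: C3 bears a methyl group, C5 bears a benzyl group, and those two carbons are joined by the triple bond. Neither alkyne carbon has a hydrogen on it, and the phenyl ring of the benzyl group is separated from C5 by one carbon.

The two ends of the azide can meet the two ends of the alkyne in two ways, and we give each a name. Path 1 is `N#CC[N:6]=[N+:7]=[N-:4].C[C:3]#[C:5]Cc1ccccc1>>C[c:3]1[n:6](CC#N)[n:7][n:4][c:5]1Cc1ccccc1`: the new bonds are N6-C3 and N4-C5. Its product `Cc1c(Cc2ccccc2)nnn1CC#N` has the cyanomethyl nitrogen next to the carbon with the methyl group. Path 2 is `N#CC[N:6]=[N+:7]=[N-:4].C[C:3]#[C:5]Cc1ccccc1>>C[c:3]1[n:4][n:7][n:6](CC#N)[c:5]1Cc1ccccc1`: the new bonds are N6-C5 and N4-C3. Its product `Cc1nnn(CC#N)c1Cc1ccccc1` has the cyanomethyl nitrogen next to the carbon with the benzyl group. Both products hold a five-membered ring of two carbons and three nitrogens in a row. The same atoms react on both paths, and the pairing is what differs.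

Before any calculation, what would one expect from these structures alone? The forecaster reasoned that the cyano group would pull electron density from the azide and, mistakenly, that this would leave N4 a little more nucleophilic, when in an azide the nucleophilic end is the substituted nitrogen, here N6. It thought that the benzyl group would stabilize partial positive character on C5 slightly better than the methyl would on C3. On that reasoning, the bias should favour N4 attaching to C5 on path 1, but it should act only weakly. The forecaster judged that the larger effect would come from the groups beside N6. In path 1 the cyanomethyl group would lie next to the small methyl on C3. In path 2 it would have to approach the carbon bearing the benzyl group, and the forecaster expected a real penalty there. The forecaster expected that path 1 would have the lower barrier, and it guessed a figure for the gap between the two paths.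

We turn to the calculation. Here the level is ωB97M-V/def2-TZVP//B3LYP-D3(BJ)/def2-SVP in the gas phase, energies are told in electronic energy and a barrier is measured from the separated molecules, save where something else is named. Take the order of the two barriers: the blind forecast that path 1 would have the lower barrier does not hold: the barrier in electronic energy above the separated molecules at ωB97M-V/def2-TZVP//B3LYP-D3(BJ)/def2-SVP in the gas phase on path 1, 19.3 kcal/mol, is higher than that on path 2, 16.4 kcal/mol. The blind forecast of 0.7 kcal/mol for the gap by which path 1 would lie below the other, both barriers taken in electronic energy above the separated molecules at ωB97M-V/def2-TZVP//B3LYP-D3(BJ)/def2-SVP in the gas phase, came out 3.6 kcal/mol too large.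

With those two heights on the board, we walk each path to its saddle point and ask what the geometry looks like there. Bond orders are Wiberg bond orders in the IAO basis and charges are IAO charges, at B3LYP-D3(BJ)/def2-SVP. On path 1 the optimised structure has N6-C3 at 2.29 Å and N4-C5 at 2.15 Å at the transition state of path 1. N4-C5 and N6-C3 are about equally far along at the transition state of path 1. We turn to the other pairing of atoms on path 2, and there N4-C3 at the transition state of path 2, 2.09 Å, is shorter than N6-C5, 2.28 Å. How far has each system come by then? The transition state is early in both paths.

Where does that leave the fork? Path 2 is favoured over path 1, of the paths computed, and the barrier in electronic energy above the separated molecules at ωB97M-V/def2-TZVP//B3LYP-D3(BJ)/def2-SVP in the gas phase of path 1 lies 2.9 kcal/mol above that of path 2.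

What sets the two saddle points apart? We start with the nitrogen ends: the two paths are about the same in the charge on N6 and the charge on N4, all at the transition state. Next we look at the alkyne carbons, where the two saddle points can be set side by side. Path 1 has a charge of 0.00 e on C3 at the transition state of path 1 and a charge of -0.06 e on C5. Path 2 has a charge of -0.02 e on C5 at the transition state of path 2 and a charge of -0.04 e on C3.

We can also look at the other end of each path, the two products drawn on the board. The reaction energy in electronic energy between the separate, relaxed molecules of the two sides at ωB97M-V/def2-TZVP//B3LYP-D3(BJ)/def2-SVP in the gas phase on path 2, -76.6 kcal/mol, is lower than that on path 1, -75.1 kcal/mol. One more pair of barriers remains for the board: the barrier in electronic energy above the separated molecules at B3LYP-D3(BJ)/def2-SVP in the gas phase on path 1, 13.5 kcal/mol, is higher than that on path 2, 10.0 kcal/mol.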